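Start with the bonds to be made and broken, and find their atom labels in the drawing: `[BH3-:7][NH3+:5].C[C@@H](C(F)(F)F)[CH:2]=[O:3]>>[BH2:7][NH2:5].C[C@@H](C(F)(F)F)[CH2:2][OH:3]`. The step drawn here, read from left to right, is a transfer of two hydrogens from an amine borane to a carbonyl group. Which bonds are new on the product side? H5-O3 and H7-C2 form. Which are gone? H5-N5 and B7-H7 break. Now look at each molecule in turn. On the left you have ammonia borane, `[BH3-:7][NH3+:5]`. Its B7 carries three hydrogens and a formal negative charge, and H7 is one of those hydrogens. Its N5 carries three hydrogens and a formal positive charge, and H5 is one of those. Beside it stands an aldehyde, `C[C@H]([CH:2]=[O:3])C(F)(F)F`. Its C2 carries one hydrogen and is double-bonded to O3. C2 is also bonded to a stereocentre bearing a methyl group, a trifluoromethyl group and a hydrogen. What do you find on the right? One product is aminoborane, `[BH2:7][NH2:5]`, with two hydrogens on B7, two on N5 and no formal charges. The other is an alcohol, `C[C@H]([CH2:2][OH:3])C(F)(F)F`. H7 passes from B7 to C2, which ends up with two hydrogens. H5 passes from N5 to O3, which becomes the hydroxyl oxygen. C2-O3 drops to a single bond. A reaction energy is the difference between the separate, relaxed molecules of the two sides; the comparison is of electronic energies in the gas phase; the two levels differ in how the energy is computed, not in the structures: the geometries are those of B3LYP-D3(BJ)/def2-SVP. For this step the calculation gives a reaction energy of -28.8 kcal/mol at M06-2X/def2-TZVP and of -26.3 kcal/mol at ωB97M-V/def2-TZVP; the shift is +2.5 kcal/mol. Within the class, over 296 counted steps, the same change of level shifts the reaction energy by +2.3 kcal/mol in the median, by +2.0 kcal/mol to +2.7 kcal/mol in eight of ten; this step is among those counted and lies inside that span. For a further step of this class, the class's rule gives that step's reaction energy at ωB97M-V/def2-TZVP as the one at M06-2X/def2-TZVP plus 2.3 kcal/mol, allowing 0.4 kcal/mol, that span's farthest reach from its median; such a margin covers the move from one level to the other and says nothing of the error left at the second. For this step the rule yields -28.8 kcal/mol plus 2.3 kcal/mol, that is -26.5 kcal/mol, against -26.3 kcal/mol at ωB97M-V/def2-TZVP; the two values lie 0.2 kcal/mol apart, inside the margin.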